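Question: which bonds does the step `C=[C:2]1C[N:1](O)[CH2:6][O:8]1>>[O:8]=[CH2:6].C=[C:2]1C[N:1]1O` make and break, and what barrier does it have? In this step, as in every member of its class, a carbon-nitrogen bond forms, a carbon-nitrogen bond breaks, a carbon-oxygen bond breaks and a carbon-oxygen single bond becomes a double bond; the members are steps that start from one molecule, all from two public data sets and recomputed here. In the steps of one class the same bonds change and the same ones share an atom; the members have at most 10 non-hydrogen atoms.

N1-C2 has to be made, C2-O8 and C6-N1 have to be broken, and C6-O8 rises to a double bond. The reactant is a five-membered ring of O8, C2, an unlabelled methylene carbon, N1 and C6, and it has no formal charge. C2 carries an exocyclic double bond to a terminal methylene group and is bonded to O8 and to the unlabelled ring carbon. N1 carries a hydroxy group and is bonded to that ring carbon and to C6. C6 bears two hydrogens and stands between N1 and O8. At the saddle point the reacting atoms N1, C2, O8 and C6 form a ring of four atoms. The products are two molecules. One is formaldehyde, `[CH2:6]=[O:8]`, with O8 bonded to C6 alone and two hydrogens on C6. The other, `C=[C:2]1C[N:1]1O`, has a new three-membered ring of N1, C2 and the unlabelled carbon, with the hydroxy group on N1 and the exocyclic double bond on C2.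

Both barriers count from the minimum at the reactant end of the path, at B3LYP-D3(BJ)/def2-SVP in the gas phase, with geometries and harmonic frequencies of that level; in this class one molecule passes through the saddle point. Vibrations keep half a quantum each even at absolute zero: the zero-point energy; its change on the way to the saddle point goes into the barrier. A correction of -3.6 kcal/mol leads from this step's barrier of 83.9 kcal/mol in electronic energy to 80.3 kcal/mol with zero-point energy. Counted over 123 of the class's steps, the correction has a median of -1.9 kcal/mol; the middle four fifths reach from -2.9 kcal/mol to -1.2 kcal/mol; the step told here lies under that range. A margin of 1.0 kcal/mol around the electronic barrier less 1.9 kcal/mol took in at least four in five of these steps: keep it for a further step. Here: 82.0 kcal/mol with the median correction, 80.3 kcal/mol by the calculation: 1.7 kcal/mol apart, outside the margin.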